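In `C[Si](C)(C)O[CH2:8][CH2:3][O:4][C:2](C)=[O:5]>>C[C:2]([OH:5])=[O:4].C[Si](C)(C)O[CH:8]=[CH2:3]` the bond H8-O5 forms, the bond H8-C8 breaks and the bond C3-O4 breaks. As drawn, from left to right, this step is an ester pyrolysis (syn elimination of an acid from a carboxylic or carbonic ester). On the left stands one molecule, `C[C:2](=[O:5])[O:4][CH2:3][CH2:8]O[Si](C)(C)C`, the acetate ester of a two-carbon chain. C3 carries the ester oxygen O4, and C8, the neighbour of C3, carries the trimethylsilyloxy group. C2 is the carbonyl carbon of the ester, with a methyl group on it and O5 as its doubly bonded oxygen. H8 is one of the two hydrogens on C8. The reacting atoms H8, C8, C3, O4, C2 and O5 make six in all, and H8 and O5 stand at the two ends of that chain as drawn. On the right stand two molecules, `C[C:2](=[O:4])[OH:5]`, which is acetic acid, and `[CH2:3]=[CH:8]O[Si](C)(C)C`, which is trimethylsilyl vinyl ether. The acid holds C2, O4, O5 and H8; the ether holds C8 and C3. In the acid O4-C2 rises to a double bond, and C2-O5 drops to a single bond. O4, the singly bonded ester oxygen of the left side, is the carbonyl oxygen of the right side, and O5 is the hydroxyl oxygen. In the ether C8-C3 rises to a double bond, and C3 is a methylene end.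

Each reaction energy is the difference between the separate, relaxed molecules of the two sides: what the product side has, less what the reactant side has; in this class one molecule becomes two; the geometries, the harmonic frequencies and the energies all come from one level, B3LYP-D3(BJ)/def2-SVP in the gas phase; free energies are for ideal gases at 298.15 K, each species at 1 atm. This step has an electronic reaction energy of 15.5 kcal/mol; in free energy it stands at 0.1 kcal/mol: a correction of -15.4 kcal/mol. By itself the entropy term is -12.6 kcal/mol: each of the two products has translation and rotation of its own, where the one reactant had a single share; the rest of the correction, -2.8 kcal/mol, is zero-point energy and thermal enthalpy. Taking every class together, over 8,144 computed steps in which one molecule becomes two, none larger than 24 non-hydrogen atoms, -15.1 kcal/mol is the median correction, and from -17.1 kcal/mol to -13.3 kcal/mol lie four in five; for a step whose class is not counted, that gives: electronic reaction energy less 15.1 kcal/mol, margin 2.0 kcal/mol. The margin is too narrow for some kinds of splitting, though, which take off about 18 kcal/mol. Counting this class alone, 226 steps give a median correction of -14.9 kcal/mol, four in five between -15.9 kcal/mol and -14.0 kcal/mol; the step told here stands inside that range. The reaction energy in free energy of a further step of this class is estimated by its electronic reaction energy less 14.9 kcal/mol, the margin being 1.0 kcal/mol, that range's farthest reach from its median; it is the correction's spread that the margin measures: how accurate the reaction energy is at this level is another matter. On this step the coarser rule gives 0.4 kcal/mol against 0.1 kcal/mol computed: 0.3 kcal/mol apart, inside the coarser rule's margin of 2.0 kcal/mol. With the class's median instead, 15.5 kcal/mol less 14.9 kcal/mol makes 0.6 kcal/mol, 0.5 kcal/mol away from the computed 0.1 kcal/mol, inside the class's margin of 1.0 kcal/mol; on this step the rule by the count of molecules is the closer of the two.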